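Reading the groups off the drawing, `[BH3-:9][NH3+:4].CC(C)CC[CH:8]=[O:7]>>[BH2:9][NH2:4].CC(C)CC[CH2:8][OH:7]`: in the left-hand molecule B9 and N4 are bonded to each other, B9 bears three hydrogens, H9 among them, and N4 bears three hydrogens, H4 among them. B9 carries a formal negative charge and N4 a formal positive one. In the other molecule C8 is an aldehyde carbon: it has a double bond to O7, one hydrogen of its own and a carbon chain. Along that chain from C8 come two methylene groups in a row, then a carbon bearing two methyl groups, and there is no ring anywhere. The step drawn here, read from left to right, is a transfer of two hydrogens from an amine borane to a carbonyl group. The bonds that break are B9-H9 and H4-N4. The bonds that form are H9-C8 and H4-O7. Note the pairing in the labels: the hydrogen taken from boron goes to carbon, and the hydrogen taken from nitrogen goes to oxygen. C8-O7 drops to a single bond. B9-N4 is drawn as a single bond on both sides of the arrow. The chain on C8 and the other hydrogens on B9 and N4 keep their bonds as drawn. New on the right: C8 bears two hydrogens, its own and the former H9, O7 bears the former H4, and the aldehyde has become an alcohol, while B9 and N4 each bear two hydrogens and carry no formal charge.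

Electronic energies in the gas phase, barriers from the complex of the two partners; both levels on geometries from B3LYP-D3(BJ)/def2-SVP. The barriers here count from the complex to which the two molecules first bind: at B3LYP-D3(BJ)/def2-SVP it lies 12.5 kcal/mol below them, and from them the barrier would read -0.4 kcal/mol, a negative number. Keep basis-set superposition in mind: with a double-zeta basis, partners that sit close use each other's basis functions, so the complex and the saddle point both come out a few kcal/mol too low relative to the separated molecules. Between B3LYP-D3(BJ)/def2-SVP and B3LYP-D3(BJ)/def2-TZVP this step's barrier moves by +0.9 kcal/mol: from 12.1 kcal/mol to 13.0 kcal/mol. The class's own record, 155 steps computed alike: a median move of +1.4 kcal/mol, eight of ten from +0.7 kcal/mol to +1.9 kcal/mol: this step lies inside that span. A next step of this class computed alike: its barrier at B3LYP-D3(BJ)/def2-SVP plus the class's median, give or take 0.7 kcal/mol, is what to expect at B3LYP-D3(BJ)/def2-TZVP: it held in eight of ten or more of these steps. This step's own sum, 13.5 kcal/mol, misses its barrier at B3LYP-D3(BJ)/def2-TZVP by 0.5 kcal/mol: within the allowance; with nothing added the two barriers lie 0.9 kcal/mol apart; this step is one of the 155 steps counted.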